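What could the forecaster see, and what was hidden from it? It saw the two drawn structures, `N[C:5]1=[CH:9]O[C:6](=O)[NH:7]C1` and `N[C@@:5]1([C@H:9]2O[C:6]2=O)C[NH:7]1`, the list of bonds that change, and the name of the method. It saw no energy, no length and no bond order.

The drawings themselves say this much. The reactant is a six-membered ring with an amino group on C5. C6 carries the carbonyl oxygen and is joined to N7 and to the ring oxygen. In the product N7-C6 is lost, N7-C5 is a new bond that closes a three-membered ring with nitrogen in it, and C6-C9 is a new bond that closes a three-membered ring with oxygen in it. C5-C9 drops to a single bond.

How did the reasoning run from there? The forecaster reasoned that the product would be costly on every count, with two small rings made and the amide linkage given up. It expected the conjugation of the amino group with the double bond to be lost as well. The forecaster judged that the amino group would not invite attack by N7 on C5, and it pictured a ring contraction forced through distortion of the ring. The forecaster concluded that the climb to the product would be steep, so the saddle point should look like the product. It expected both new bonds to be on the way to their final lengths there, and it guessed the same length for the two. The forecaster inferred that the barrier would stand above those of ordinary rearrangements.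

What has to be known now? The geometry comes before any energy. At the optimised saddle point the reacting atoms form a ring of four atoms, and the vibrational analysis there has a single imaginary frequency of 488i cm-1. How close has C6 come to C9? The structure shows C6-C9 at 1.49 Å at the transition state, against C6-C9 at 1.46 Å at the product end of the path. On this carbon-carbon distance, the blind forecast of 1.95 Å for C6-C9 at the transition state is 0.46 Å longer than the calculated value. And the nitrogen? The same geometry has N7-C5 at 2.04 Å. The forecast of 1.95 Å for N7-C5 is 0.09 Å shorter than the calculated value and counts as a hit. The bond that N7 leaves is found as N7-C6 at 2.00 Å, against N7-C6 at 1.37 Å at the reactant end of the path.

Lengths alone do not tell how far a bond has changed, which calls for a convention: bond orders are Wiberg bond orders in the IAO basis and charges are IAO charges, at B3LYP-D3(BJ)/def2-SVP. By that count C6-C9 has covered 89% of the way to its product bond order at the transition state, and N7-C5 has covered 43% of the way to its product bond order. For the breaking bond, N7-C6 has covered 68% of the way to its product bond order. Over all of them, on average the three forming and breaking bonds stand at 66% of their change in bond order. Where does that place the saddle point on the path? The blind forecast that the transition state would be late holds: the saddle point is late.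

How high is the climb? A convention is needed here too: unless something else is named, an energy here is an electronic energy at ωB97M-V/def2-TZVP on geometries from B3LYP-D3(BJ)/def2-SVP in the gas phase, and a barrier is counted from the minimum at the reactant end of the path. The two ends of the path are separated by a reaction energy of 51.5 kcal/mol in electronic energy between the minima at the two ends of the path at ωB97M-V/def2-TZVP//B3LYP-D3(BJ)/def2-SVP in the gas phase. Does the choice of functional matter for the height? One alternative yields a 92.2 kcal/mol barrier in electronic energy above the minimum at the reactant end of the path at M06-2X/def2-TZVP//B3LYP-D3(BJ)/def2-SVP in the gas phase. The reference method arrives at a 90.2 kcal/mol barrier in electronic energy above the minimum at the reactant end of the path at ωB97M-V/def2-TZVP//B3LYP-D3(BJ)/def2-SVP in the gas phase. As to that height, the blind forecast of 78.0 kcal/mol for the barrier in electronic energy above the minimum at the reactant end of the path at ωB97M-V/def2-TZVP//B3LYP-D3(BJ)/def2-SVP in the gas phase lies 12.2 kcal/mol under the calculated value.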